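Let us begin at the reactant end of the path, before any bond has started to change. Take a look at the reaction as drawn: `CC(=O)N(C)[C:1](/[CH:4]=[CH:5]\[CH:6]=[CH2:7])=[CH2:8]>>CC(=O)N(C)[C:1]1=[CH:4][CH:5]=[CH:6][CH2:7][CH2:8]1`. The step drawn here, read from left to right, is a 6 pi electrocyclic ring closure.

What do you have on the left? It is an open chain of six carbon atoms, and you can walk along it in the order C8, C1, C4, C5, C6, C7. Three carbon-carbon double bonds alternate with two single bonds along that chain: C8 to C1, C4 to C5 and C6 to C7 are the double bonds, and C1 to C4 and C5 to C6 are the single ones. The two ends of the chain, C7 and C8, are both bare methylene carbons. As drawn, C1 and C6 stand cis across the C4-C5 double bond, and that places C7 and C8 on the same side of the chain.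

And on the right? The same six carbon atoms now form a ring of six, with two double bonds in it and two methylene groups side by side.

Which bonds have to change to get you there? Only one bond is new: C7-C8 forms, and this closes the ring. The rest is a reshuffling of the bonds already in the chain. C6-C5 rises to a double bond, and so does C4-C1. In exchange, C7-C6 drops to a single bond, C5-C4 drops to a single bond, and C1-C8 drops to a single bond. You can count the result on the right: C1 is double-bonded to C4, C5 is double-bonded to C6, and C7 and C8 are joined by the new single bond.

What does this step carry at the reacting atoms? C1 holds the only substituent on the chain, a nitrogen that bears a methyl group and an acetyl group. That nitrogen stays on C1 from one side of the arrow to the other. C1 stands directly next to C8, one of the two atoms of the new bond. C4, C5 and C6 each carry one hydrogen, and C7 and C8 carry two hydrogens each on the left.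

At B3LYP-D3(BJ)/def2-SVP in the gas phase: electronic energies, counted from the minimum at the reactant end of the path; a bond's progress is the share made of its change in Wiberg bond order between the path's two ends. This step's barrier is 18.0 kcal/mol and its reaction energy -25.8 kcal/mol. The saddle point has C7-C8 at 2.28 Å (bond order 0.42). There the forming bond has come 40% of its way; in its class, 174 steps computed alike, the median is 40% and eight of ten lie between 37% and 41%: this step lies at that median. Halved at the median of their reaction energies, -22.7 kcal/mol, these steps show a median of 41% at the saddle points of the more downhill half and of 39% in the other half: 2 points apart, the more downhill half the further along, but step by step the tie is weak (a correlation of -0.45 between reaction energy and progress; short of -0.50): in this class the two halves do not part clearly; this step is of the more downhill half. Its class beside two others computed alike, in the order of their median reaction energies; each gives that median and the median of how far the bonds have come at the saddle points: a Diels-Alder reaction, 3,848 steps: -34.9 kcal/mol, 35%; this step's class, 174 steps: -22.7 kcal/mol, 40%; an ester pyrolysis (syn elimination of an acid from a carboxylic or carbonic ester), 54 steps: +9.6 kcal/mol, 53%. Within 3 points of the median of this step's class: there lie eight of ten or more of its steps, and so much a next step of the class has to allow for.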